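`c1ccc([C:8]#[N+:5][S-:4])cc1.CCOC(=O)C[C:2]#[CH:3]>>CCOC(=O)C[c:2]1[c:8](-c2ccccc2)[n:5][s:4][cH:3]1`

`c1ccc([C:8]#[N+:5][S-:4])cc1.COC(=O)CC[C:2]#[CH:3]>>COC(=O)CC[c:2]1[c:8](-c2ccccc2)[n:5][s:4][cH:3]1`

The two reactions drawn here belong to one class: read from left to right, each is a 1,3-dipolar cycloaddition of a nitrile sulfide to an alkyne.

The single change between the two structures lies in the alkyne: the group on its methylene carbon is an ethoxycarbonyl group in the ethoxycarbonyl member and a (methoxycarbonyl)methyl group in the (methoxycarbonyl)methyl member. The nitrile sulfide is the same molecule in both reactions: a phenyl ring stands on C8, C8 is triply bonded to N5, and N5 is bonded to S4, with a formal positive charge on N5 and a formal negative charge on S4. Each alkyne is terminal, with its hydrogen on C3 and the methylene carbon on C2.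

Two bonds form in each reaction, C8-C2 and S4-C3, and no bond breaks. C8-N5 and C2-C3, both drawn as triple bonds in the reactants, are drawn as ring bonds in the products. C2 is an atom that forms a new bond, and the methylene carbon next to it forms none. The changed group stands on that methylene carbon, so one carbon separates it from C2. Each product is an isothiazole, a five-membered ring of S4, N5, C8, C2 and C3, with the phenyl ring on C8, the hydrogen on C3 and the ester side chain on C2.

All barriers here are electronic energies from one level, B3LYP-D3(BJ)/def2-SVP; no lower barrier is named where the two lie within 1.0 kcal/mol; the geometries come from the gas phase for both media; either member's barrier starts from the separated molecules. In the gas phase, the ethoxycarbonyl member has a barrier of 6.0 kcal/mol and the (methoxycarbonyl)methyl member one of 7.3 kcal/mol, a gap of 1.3 kcal/mol with the ethoxycarbonyl member as the lower. The barriers in a conductor-like polarizable continuum model of acetonitrile are 8.8 kcal/mol for the ethoxycarbonyl member and 9.9 kcal/mol for the (methoxycarbonyl)methyl member: the ethoxycarbonyl member has the lower barrier, by 1.1 kcal/mol. Going from the gas phase to the conductor-like model of acetonitrile, the barrier of the ethoxycarbonyl member moves by +2.8 kcal/mol, that of the (methoxycarbonyl)methyl member by +2.6 kcal/mol; with its sign, as the (methoxycarbonyl)methyl member's barrier less the ethoxycarbonyl member's, the gap reads +1.3 kcal/mol and then +1.1 kcal/mol: a move of 0.2 kcal/mol. Over 343 counted pairs, made of 273 reactions of this class, a gap moves by 0.2 kcal/mol in the median where a barrier moves by 2.4 kcal/mol (sizes alone), and by 0.6 kcal/mol or less in eight pairs of ten; among the 116 pairs with a called gap in the gas phase the order is the same in the conductor-like model of acetonitrile for 87, the other way round for none and too close to call for 29; this pair is among those counted. Turning to a further pair of the class, the gap in the conductor-like model of acetonitrile is estimated as the gap in the gas phase, plus or minus 0.6 kcal/mol in eight cases of ten; a single barrier is another matter: its median move, 2.4 kcal/mol, is at least twice the gap's, 0.2 kcal/mol; none of these numbers says how accurate the continuum model is. Here the gap moves by 0.2 kcal/mol, which is within the allowance of 0.6 kcal/mol; the order of the two holds, with the ethoxycarbonyl member the lower in the gas phase as in the conductor-like model of acetonitrile.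

How often such an estimate holds was counted on some computed cases of the class; for further cases it may hold less often.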